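The bonds to be made in `[CH:5]#[N+:3][CH2-:9].N#Cc1cccc([C:2]#[CH:6])c1>>N#Cc1cccc([C:2]2=[CH:6][CH:5]=[N:3][CH2:9]2)c1` are C5-C6 and C9-C2. As drawn, from left to right, this step is a 1,3-dipolar cycloaddition of a nitrile ylide to an alkyne. The nitrile ylide is a chain of three heavy atoms. Its terminal carbon C5 bears one hydrogen and is triply bonded to N3, which carries a formal positive charge. N3 is singly bonded to C9, a methylene carbon with a formal negative charge. The alkyne partner has its triple bond between C6 and C2. C6 is the terminal carbon and bears one hydrogen, while C2 bears a benzene ring, and that ring carries a cyano group meta to the alkyne. The product is a neutral molecule with a new five-membered ring made up of C2, C6, C5, N3 and C9. This ring has one carbon-carbon double bond, between C2 and C6, and one carbon-nitrogen double bond, between C5 and N3. In it C5 and C6 each bear one hydrogen, C9 bears two, and C2 bears the aryl ring. B3LYP-D3(BJ)/def2-SVP, gas phase, for energies, geometries and harmonic frequencies alike; in this class two molecules meet at the saddle point, and both barriers count from the separated molecules. The zero-point energy is the vibrational energy left at absolute zero; the saddle point's share less the starting point's is added to the electronic barrier. A correction of +0.9 kcal/mol leads from this step's barrier of 4.6 kcal/mol in electronic energy to 5.5 kcal/mol with zero-point energy. Among 167 steps of this class the correction runs from +0.5 kcal/mol to +1.2 kcal/mol in four cases of five, with +0.9 kcal/mol as its median; the step told here lies inside that range. To estimate a further step of this class, add 0.9 kcal/mol to its electronic barrier and expect to be within 0.4 kcal/mol, as for at least four in five counted steps. Checked on this step itself: 5.5 kcal/mol from the rule, 5.5 kcal/mol from the calculation, a distance of 0.0 kcal/mol, inside the margin.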